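Start with what is drawn: `CN(C)C(=O)[C@@H:5](C)[CH2:9][O:8][C:7](C)=[O:4]>>C[C:7]([OH:4])=[O:8].CN(C)C(=O)[C:5](C)=[CH2:9]`. On the left stands one molecule, `C[C:7](=[O:4])[O:8][CH2:9][C@H:5](C)C(=O)N(C)C`, an acetate ester whose carbon chain ends in a dimethylamide group. C5 is the branch point of that chain. It carries H5, a methyl group, the carbonyl carbon of the dimethylamide group and the methylene carbon C9, which makes four different neighbours, and it is drawn as a stereocentre. C9 is bonded to C5 and to the ester oxygen O8. O8 in turn is bonded to C7, the carbonyl carbon of the acetyl group, and C7 carries a methyl group and the carbonyl oxygen O4. So H5 stands on the carbon right next to the amide carbonyl, and the ester oxygen stands on the neighbouring methylene carbon. On the right stand two molecules: `CC(=O)O`, which is acetic acid, and `[CH2:9]=[C:5](C)C(=O)N(C)C`, an amide with a methylene end. In that amide, C5 still carries its methyl group and the dimethylamide group.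

The step drawn here, read from left to right, is an ester pyrolysis (syn elimination of an acid from a carboxylic or carbonic ester).

Now follow the atoms around. H5 comes off C5 and ends up on O4, the carbonyl oxygen of the acetyl group: H5-C5 breaks and H5-O4 forms. C9-O8 breaks, and that separates the acetyl part from the carbon chain. On the chain, C5-C9 rises to a double bond. In the acetyl part, O8-C7 rises to a double bond and C7-O4 drops to a single bond. The two oxygens trade places in this way: O8 is the carbonyl oxygen of acetic acid, and O4 is the oxygen that carries the former H5. That makes one bond formed, two broken and three changing their order, all in the same step. The methyl group on C7, the methyl group on C5 and the dimethylamide group come through as drawn. C5 has three neighbours in the product, so the stereocentre drawn on the left is gone. All three molecules are drawn neutral, with no formal charge on any atom. At the saddle point, the calculation has the reacting atoms H5, O4, C7, O8, C9 and C5 in a ring of six atoms. How far have H5-O4, H5-C5 and C9-O8 come at that point, and where does this step stand among its like?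

How far a bond has come means the share that it has made of its change in Wiberg bond order between the path's two ends; energies are electronic, at B3LYP-D3(BJ)/def2-SVP, in the gas phase, counted from the minimum at the reactant end of the path. The barrier comes to 48.1 kcal/mol, the reaction energy to +12.4 kcal/mol. The saddle point has H5-O4 at 1.28 Å (bond order 0.38), H5-C5 at 1.34 Å (bond order 0.43) and C9-O8 at 1.97 Å (bond order 0.39). There the three forming and breaking bonds have come 53% of their way on the mean; in its class, 68 steps computed alike, the median is 53% and eight of ten lie between 50% and 55%: this step lies inside that span. Halved at the median of their reaction energies, +9.2 kcal/mol, these steps show a median of 52% at the saddle points of the less uphill half and of 54% in the other half: 2 points apart, the less uphill half the less far along, but step by step the tie is weak (a correlation of +0.36 between reaction energy and progress; under +0.50): in this class the two halves do not part clearly; this step is of the more uphill half. Beside two other classes computed alike, from the most downhill on, each with its median reaction energy and the median of how far the bonds have come at its saddle points: 68 steps of the kind a diimide reduction of an alkyne: -89.5 kcal/mol, 15%; 124 steps of the kind a transfer of two hydrogens from formic acid to a carbonyl group, drawn as one step: -17.4 kcal/mol, 42%; this step's own class, 68 steps: +9.2 kcal/mol, 53%. A next step of this step's class has 3 points to allow for around the class's median: eight of ten or more of its steps keep within that.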